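The forecaster had the drawn structures in front of it, along with the bonds that change, the level and the medium, and it saw no number of the calculation. That is where a chemist stands before any computing starts: with a drawing and a question about how the two molecules will meet. The drawing is `[O-][N+:7]([O-])=[C:2]1CCCC1.[CH2:8]=[O:4]>>O=[N+:7]([O-])[C:2]1([CH2:8][O-:4])CCCC1`. The step drawn here, read from left to right, is an addition of a nitronate to an aldehyde, the carbon-carbon step of the Henry reaction. Partner A is `[O-][N+:7]([O-])=[C:2]1CCCC1`, which bears C2 and N7, and partner B is `[CH2:8]=[O:4]`, which bears O4 and C8.

Reading the drawing is simple enough. Partner A carries a five-membered carbon ring, and partner B has only two hydrogens on its carbon. One new bond forms, C2-C8, while C8-O4 drops to a single bond, C2-N7 drops to a single bond and the bond from N7 to one of its oxygens rises to a double bond. The product has a nitro group on C2 and a formal negative charge on O4.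

The forecaster reasoned that the charge of partner A would sit largely on the two oxygens of N7, which would make C2 a reluctant attacker. The forecaster expected the addition to trade that spread-out charge for a charge held on O4 alone. It judged that this trade would pay only moderately. The forecaster thought C8 would be easy to reach, since formaldehyde carries no substituent. The ring methylenes beside C2 should still press on the formaldehyde hydrogens as a quaternary centre builds. The forecaster concluded that the barrier would be real and not negligible. It reasoned that C2-C8 would be well inside contact distance yet clearly longer than a finished single bond. The forecaster argued that a stabilised attacker and a moderate gain would put the transition state roughly midway between the two ends.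

How high is the climb? What follows is electronic energy at ωB97M-V/def2-TZVP on geometries from B3LYP-D3(BJ)/ma-def2-SVP (with p functions on hydrogen) in a conductor-like polarizable continuum model of dimethyl sulfoxide wherever nothing else is named, with each barrier counted from the separated molecules; the geometries were optimised in that medium too. The calculation finds a barrier of 3.4 kcal/mol in electronic energy above the complex of the two partners at ωB97M-V/def2-TZVP//B3LYP-D3(BJ)/ma-def2-SVP (with p functions on hydrogen) in a conductor-like polarizable continuum model of dimethyl sulfoxide. The step also has a barrier of -1.9 kcal/mol in electronic energy above the separated molecules at ωB97M-V/def2-TZVP//B3LYP-D3(BJ)/ma-def2-SVP (with p functions on hydrogen) in a conductor-like polarizable continuum model of dimethyl sulfoxide. The blind forecast of 10.0 kcal/mol for the barrier in electronic energy above the separated molecules at ωB97M-V/def2-TZVP//B3LYP-D3(BJ)/ma-def2-SVP (with p functions on hydrogen) in a conductor-like polarizable continuum model of dimethyl sulfoxide came out 11.9 kcal/mol too high. The separated molecules first bind to a complex that lies 5.3 kcal/mol below them; the saddle point lies above that complex and below the separated molecules: hence the minus sign.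

For the step as a whole, the books close on a reaction energy in electronic energy between the separate, relaxed molecules of the two sides at ωB97M-V/def2-TZVP//B3LYP-D3(BJ)/ma-def2-SVP (with p functions on hydrogen) in a conductor-like polarizable continuum model of dimethyl sulfoxide that comes to -10.4 kcal/mol. Reaching the transition state costs each partner something. The electronic distortion energy of partner A at B3LYP-D3(BJ)/ma-def2-SVP (with p functions on hydrogen) in a conductor-like polarizable continuum model of dimethyl sulfoxide, 8.2 kcal/mol, and that of partner B, 9.1 kcal/mol, are about the same. Against that cost stands an electronic interaction energy of -20.9 kcal/mol between the two distorted partners at the transition state at B3LYP-D3(BJ)/ma-def2-SVP (with p functions on hydrogen) in a conductor-like polarizable continuum model of dimethyl sulfoxide. On the orbital side, the gap from the HOMO of partner B to the LUMO of partner A at B3LYP-D3(BJ)/ma-def2-SVP (with p functions on hydrogen), 8.0 eV, is larger than the gap from the HOMO of partner A to the LUMO of partner B at B3LYP-D3(BJ)/ma-def2-SVP (with p functions on hydrogen), 3.3 eV.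

Now the geometry. The transition state carries a single imaginary frequency of 297i cm-1. The finished bond shows a C2-C8 distance of 1.64 Å at the product end of the path. The optimised structure has a C2-C8 distance of 2.02 Å at the transition state. The forecast of 2.05 Å for C2-C8 came out 0.03 Å too long, which counts as a hit.

How far has each bond come, and what happens to the two carbons? The charges are IAO charges and the bond orders are of Wiberg's kind, in the IAO basis, at B3LYP-D3(BJ)/ma-def2-SVP (with p functions on hydrogen). On the ring carbon, the path starts with C2 with a charge of -0.01 e at the reactant end of the path and reaches C2 with a charge of 0.00 e at the transition state. On the carbonyl carbon, it starts with C8 with a charge of 0.15 e at the reactant end of the path and reaches C8 with a charge of 0.08 e at the transition state. Three of the bonds on the list stand at a bond order of 0.44 for C2-C8, a bond order of 1.17 for C2-N7 and a bond order of 1.51 for C8-O4. C2-C8 stands at 49% of its change in bond order. The blind forecast that the transition state would be central holds: this is a central transition state.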